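I start at the reactant end, where every bond stands as drawn. The molecule is `O=C(c1cc[c:8]([C:2](=O)[N:1]=[N+:5]=[N-:6])cc1)C(F)(F)F`, and I read it atom by atom. C8 is a carbon of a benzene ring. It carries C2, a carbonyl carbon. C2 holds its oxygen by a double bond and N1 by a single bond. From N1 runs a chain of three nitrogens: N1, N5, N6. N5 has a formal plus charge and N6 a formal minus charge. Opposite C8 on the ring sits a ketone carbonyl joined to a trifluoromethyl group. That group is drawn the same on both sides, so I set it aside.

Now the whole step as drawn: `O=C(c1cc[c:8]([C:2](=O)[N:1]=[N+:5]=[N-:6])cc1)C(F)(F)F>>[N:6]#[N:5].O=C(c1cc[c:8]([N:1]=[C:2]=O)cc1)C(F)(F)F`.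

As drawn, from left to right, this step is a Curtius rearrangement.

I compare the two sides atom by atom. C8 holds C2 on the left and N1 on the right. So C8-N1 forms and C8-C2 breaks. N1 is joined to N5 on the left, and that link is gone on the right. So N1-N5 breaks. N5 and N6 leave as a molecule of nitrogen, with N5-N6 drawn double on the left and triple on the right. C2-N1 rises to a double bond. That makes one bond formed and two broken, and C8 has traded one neighbour for another.

I fix my terms for the bonds: by bond order is meant the Wiberg bond order in the IAO basis, by charge the IAO charge.

Three things are open. Where on the path does the transition state lie? How high is it? And do the bonds change together or one after the other?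

For the height I need a convention: barriers are counted from the minimum at the reactant end of the path; unless something else is named they are given in electronic energy, in the gas phase, at B3LYP-D3(BJ)/def2-SVP.

I go to the top of the climb. The three distances to watch are C8-N1, C8-C2 and N1-N5. The transition state lies at 22% of the stretch of the path in which the bonds change. Judged by how far the bond changes have come, the transition state is early. Now the atoms at that point. At 22% of the stretch of the path in which the bonds change the electronic energy at B3LYP-D3(BJ)/def2-SVP in the gas phase is 40.9 kcal/mol above the minimum at the reactant end of the path, with C8-N1 at 2.11 Å (bond order 0.18), C8-C2 at 1.56 Å (0.79), N1-N5 at 1.78 Å (0.50).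

That settles the height. The step has a 40.9 kcal/mol barrier in electronic energy above the minimum at the reactant end of the path at B3LYP-D3(BJ)/def2-SVP in the gas phase. Beside it I place a 31.7 kcal/mol barrier in electronic energy above the minimum at the reactant end of the path at ωB97M-V/def2-TZVP//B3LYP-D3(BJ)/def2-SVP in the gas phase.

Now the sequence. I take N1-N5 and set each of the other two bonds against it. Along the path C8-N1 lags behind N1-N5. Along the path C8-C2 lags behind N1-N5.

I move on along the path. Next I look at C8, which has to hold N1 in place of C2, and at N1-N5, the link to the departing nitrogen. At 73% of the stretch of the path in which the bonds change the electronic energy at B3LYP-D3(BJ)/def2-SVP in the gas phase is 17.4 kcal/mol below the minimum at the reactant end of the path, with C8-N1 at 1.46 Å (bond order 0.92), C8-C2 at 1.97 Å (0.11), N1-N5 at 2.55 Å (0.01). At 73% of that stretch the path is not yet at its end: the energy there lies 30.9 kcal/mol above the minimum at the product end of the path. The step carries a reaction energy of -48.3 kcal/mol in electronic energy between the minima at the two ends of the path at B3LYP-D3(BJ)/def2-SVP in the gas phase. This step's reaction energy is better taken from ωB97M-V/def2-TZVP, which on the same geometries gives -56.2 kcal/mol.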